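`CC[C:7](=[O:1])/[CH:6]=[C:4](/C)[O:8][C:2](=O)c1ccc(Cl)cc1`

Start with what both reactions share: the same chain, with an ethyl group on C7, a methyl group on C4, and the atoms O1, C7, C6, C4 and O8 linked in that order. C2 is bonded to O8 and also carries a second oxygen as a carbonyl group. You can read the whole change off the labelled reaction of the 4-chlorophenyl member, `CC[C:7](=[O:1])/[CH:6]=[C:4](/C)[O:8][C:2](=O)c1ccc(Cl)cc1>>CC/[C:7]([O:1][C:2](=O)c1ccc(Cl)cc1)=[CH:6]/[C:4](C)=[O:8]`. What happens to the bonds? O1-C2 forms and O8-C2 breaks, in the same step. Along the chain, C7-C6 rises to a double bond and C4-O8 rises to a double bond, while O1-C7 and C6-C4 each drop to a single bond.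

Now the one change. It is the group on C2: one reactant is `CC[C:7](=[O:1])/[CH:6]=[C:4](/C)[O:8][C:2](=O)c1ccc(Cl)cc1`, with its 4-chlorophenyl group, and the other is `CC[C:7](=[O:1])/[CH:6]=[C:4](/C)[O:8][C:2](=O)C1CCC1`, with its cyclobutyl group. Notice where that group sits: directly on C2, the atom at which one bond forms and another breaks. You should be asking three things. What does this change do to the barrier? Does it alter the new bond to O1, or the old one to O8? And does it alter where the step ends?

Take the barrier, and for every energy from here on, energies are given in electronic energy at ωB97M-V/def2-TZVP//B3LYP-D3(BJ)/def2-SVP in the gas phase, unless something else is named, and a barrier is counted from the reactant at its lowest located minimum. In the calculation, going from the 4-chlorophenyl member to the cyclobutyl member lowers the barrier in electronic energy above the reactant at its lowest located minimum at ωB97M-V/def2-TZVP//B3LYP-D3(BJ)/def2-SVP in the gas phase by 2.1 kcal/mol, from 16.2 kcal/mol to 14.1 kcal/mol.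

Next, go to each transition state and stand at C2. How long are its two partial bonds in the 4-chlorophenyl member? The optimised structure answers: O1-C2 at the transition state of the 4-chlorophenyl member, 1.72 Å, and O8-C2, 1.71 Å, are about the same. And in the cyclobutyl member? There, O1-C2 at the transition state of the cyclobutyl member, 1.74 Å, and O8-C2, 1.74 Å, are about the same.

Lengths are one measure. Turn now to a second measure, where bond orders are Wiberg bond orders in the IAO basis, at B3LYP-D3(BJ)/def2-SVP. How far has each bond come? O1-C2 and O8-C2 are about equally far along at the transition state of the 4-chlorophenyl member. Set the members side by side, and the two members are about the same in the O1-C2 distance, the O8-C2 distance, the share of its change in bond order that O1-C2 has made and the share of its change in bond order that O8-C2 has made, all at the transition state.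

Where does each saddle point stand on the way from reactant to product? The transition state is central in both members.

Now look at where the step ends, with C2 on O1. For the two reactions, the reaction energy in electronic energy between the separate, relaxed molecules of the two sides at ωB97M-V/def2-TZVP//B3LYP-D3(BJ)/def2-SVP in the gas phase for the 4-chlorophenyl member, 0.4 kcal/mol, and that for the cyclobutyl member, 0.8 kcal/mol, are about the same.

One comparison remains, and you can hold it beside the barrier gap you met at the start. The barrier in electronic energy above the reactant at its lowest located minimum at B3LYP-D3(BJ)/def2-SVP in the gas phase for the 4-chlorophenyl member, 15.4 kcal/mol, is higher than that for the cyclobutyl member, 13.0 kcal/mol.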